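`C1CC1/[CH:3]=[S+:7]/[O-:1].C[C:4]#[C:5]c1ccoc1`

One position changes in this series, and that is the group on C3: keep your eye on it. Four groups are tried there: cyclopropyl, cyanomethyl, methoxymethyl and methyl. Here are the four sulfur partners, in that order: `[O-:1]/[S+:7]=[CH:3]/C1CC1`, `N#CC/[CH:3]=[S+:7]/[O-:1]`, `COC/[CH:3]=[S+:7]/[O-:1]` and `C/[CH:3]=[S+:7]/[O-:1]`. In each, C3 is doubly bonded to S7, S7 carries the formal plus charge, and O1 on it carries the formal minus. The other molecule stays the same throughout: `C[C:4]#[C:5]c1ccoc1`, an alkyne with a methyl group on C4 and, on C5, a ring of five atoms that holds one oxygen.

What do you have to settle? How high is the barrier for each group? And what else changes from member to member along with it?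

Start with what all four share. Take the cyclopropyl member as your example: `C1CC1/[CH:3]=[S+:7]/[O-:1].C[C:4]#[C:5]c1ccoc1>>C[C:4]1=[C:5](c2ccoc2)[O:1][S:7][C@@H:3]1C1CC1`. What has to happen? Two bonds form, C3-C4 and O1-C5. C3-S7 drops to a single bond, and C4-C5 drops to a double bond. At the transition state the reacting atoms C3, S7, O1, C5 and C4 form a ring of five atoms, in all four members.

Now, what differs? Only the group on C3. C3 is itself a reacting atom, and each group is attached straight to it. How do the groups sort as drawn? The cyanomethyl and methoxymethyl groups belong side by side: each puts a methylene carbon on C3, and that carbon carries the cyano group in one and the methoxy oxygen in the other. The methyl group ends at its one carbon. In the cyclopropyl group, the attached carbon is part of a three-membered ring.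

How high are the barriers? You need to know how the energies are counted: barriers are counted from the separated molecules; unless something else is named they are given in electronic energy, in the gas phase, at ωB97M-V/def2-TZVP//B3LYP-D3(BJ)/def2-SVP. Set the cyclopropyl group beside the cyanomethyl group, and the barrier in electronic energy above the separated molecules at ωB97M-V/def2-TZVP//B3LYP-D3(BJ)/def2-SVP in the gas phase for the cyclopropyl member, 24.0 kcal/mol, is higher than that for the cyanomethyl member, 22.4 kcal/mol. Now the other pair: the barrier in electronic energy above the separated molecules at ωB97M-V/def2-TZVP//B3LYP-D3(BJ)/def2-SVP in the gas phase for the methoxymethyl member, 23.3 kcal/mol, and that for the methyl member, 23.3 kcal/mol, are about the same. Across the four groups you get a range of 1.6 kcal/mol between the lowest and the highest value of the barrier in electronic energy above the separated molecules at ωB97M-V/def2-TZVP//B3LYP-D3(BJ)/def2-SVP in the gas phase in the series. Alongside it stands a range of 2.0 kcal/mol between the lowest and the highest value of the barrier in electronic energy above the separated molecules at B3LYP-D3(BJ)/def2-SVP in the gas phase in the series.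

What else changes from member to member? Take one quantity at a time. Does the reaction energy change with the group? In rising order of the reaction energy in electronic energy between the separate, relaxed molecules of the two sides at ωB97M-V/def2-TZVP//B3LYP-D3(BJ)/def2-SVP in the gas phase: the cyanomethyl member, -54.1 kcal/mol; the methoxymethyl member, -50.5 kcal/mol, and the cyclopropyl member, -49.9 kcal/mol, and the methyl member, -49.5 kcal/mol, about the same.

Next, the two new bonds at the saddle point. A word on terms comes in here: by bond order is meant the Wiberg bond order in the IAO basis, by charge the IAO charge, at B3LYP-D3(BJ)/def2-SVP. And where on the path does the saddle point lie? The transition state is early in all four members. How far apart are the atoms of the new bonds? Going through the groups in the order you met them, the calculation finds lengths of 2.21 Å for C3-C4 and 2.22 Å for O1-C5 at the transition state of the cyclopropyl member, along with lengths of 2.19 Å for C3-C4 and 2.28 Å for O1-C5 at the transition state of the cyanomethyl member. The optimised structures of the other two have lengths of 2.15 Å for C3-C4 and 2.32 Å for O1-C5 at the transition state of the methoxymethyl member and lengths of 2.17 Å for C3-C4 and 2.29 Å for O1-C5 at the transition state of the methyl member.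

Now the charge on the atom that carries the group. What does the group leave on it at the saddle point? The calculation has C3 with a charge of -0.27 e at the transition state of the cyclopropyl member, next to C3 with a charge of -0.29 e at the transition state of the cyanomethyl member. The remaining pair shows C3 with a charge of -0.30 e at the transition state of the methoxymethyl member and C3 with a charge of -0.27 e at the transition state of the methyl member.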